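Here is the step on the board today: `C(CCc1n(c([c:6](n1)[Cl:7])Cc1[nH]nnn1)Cc1cccc(-c2[nH]nnn2)c1)C.C1CC[NH:1]C1>>c1c(cc(cc1)Cn1c(n[c:6](c1Cc1[nH]nnn1)[NH+:1]1CCCC1)CCCC)-c1[nH]nnn1.[Cl-:7]`. Seeing only these structures, the forecaster thought that the imidazole ring would be a poor electrophile. In kind, the step is an attack of a neutral amine at a heteroaryl carbon that bears chlorine. Now walk through its reasoning with me. The forecaster reasoned that the ring would be pi-excessive and that the alkylated nitrogen would push electron density into it. It argued that the only real activation would come from the adjacent pyridine-type ring nitrogen, which it mistakenly thought could take up some negative charge on addition; that charge formally lands on the ring carbon next to C6, and the nitrogen helps mainly by induction.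

What about charge? The forecaster argued that in the gas phase the step would have to make a cationic ammonium and a chloride from two neutral molecules, and that this would be costly. It expected the ions to stay close at the saddle point and to attract each other, which should offset part of the cost. It reasoned that bringing the two molecules together at standard pressure would add a loss of entropy. With those costs weighed, the forecaster guessed a single figure for the free energy barrier.

And the geometry? The forecaster expected a late saddle point because the ring would stabilise the incoming electrons poorly. The new C6-N1 bond should be well advanced there but longer than a normal single bond. C6-Cl7 should be stretched substantially from its normal length, with much ionic character.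

Now to the calculation. The neural network potential OrbMol v2 supplied both energies and geometries. Barriers count from the isolated molecules, as gas-phase free energy (low modes after Grimme, 1 atm and 298 K). How high is the climb, then? The calculation arrives at a 38.8 kcal/mol barrier. The blind forecast of 45.0 kcal/mol for the barrier was 6.2 kcal/mol too high. The path began from one starting conformer.

Next, the two bonds. GFN2-xTB supplied both the charges and the Wiberg bond orders. At the transition state you can read a C6-N1 bond order of 0.45 in the transition structure beside a C6-Cl7 bond order of 0.68. And the lengths? Take the new bond: the product has C6-N1 at 1.44 Å at the path's product end, and the saddle point has C6-N1 measuring 1.85 Å in the transition structure. The guess of 1.65 Å for C6-N1 lay 0.20 Å too short. Turn now to the carbon-chlorine bond: the reactant has a C6-Cl7 separation of 1.72 Å at the path's start, and the transition state has a C6-Cl7 distance of 1.99 Å in the transition state. The guess of 2.40 Å for C6-Cl7 turned out 0.41 Å too long. The potential mimics ωB97M-V with def2-TZVPD. To match DFT on steps of this kind, the energy of the saddle point was lowered by three tenths of a kcal/mol.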